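Let us start with what stands on the reacting atoms. Here is the step as drawn: `COC(=O)[N:2]=[N+:3]=[N-:7].O=C1N(C2CC2)C(=O)[CH:4]=[CH:8]1>>COC(=O)[N:2]1[N:3]=[N:7][C@H:4]2C(=O)N(C3CC3)C(=O)[C@@H:8]12` On the left is a chain of three nitrogens, N2, N3 and N7. N2 carries a methoxycarbonyl group, and N7 at the other end bears no group at all. On the right is a five-membered ring whose double bond joins C4 and C8. Each of these two carbons is bonded to a ring carbonyl group, and the nitrogen between the two carbonyl groups carries a cyclopropyl group. As drawn, from left to right, this step is a 1,3-dipolar cycloaddition of an azide to an alkene. Two bonds form, N2-C8 and N7-C4. C8-C4 drops to a single bond, and so does N2-N3. The product has a new five-membered ring, made of N2, N3, N7, C4 and C8, and it shares the carbons C4 and C8 with the old ring.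

So much for the drawing. What we want now is the height of the climb to the saddle point, and that raises questions of its own. What does "the barrier" mean for this one structure? From which starting point do we count? How far does the number move when the level changes on the same geometries?

Let us fix our convention: here the level is ωB97M-V/def2-TZVP//B3LYP-D3(BJ)/def2-SVP in the gas phase, energies are told in electronic energy and a barrier is measured from the separated molecules, save where something else is named. On that footing the calculation finds an 18.2 kcal/mol barrier at ωB97M-V/def2-TZVP//B3LYP-D3(BJ)/def2-SVP in the gas phase, in electronic energy, above the separated molecules.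

The two molecules also have a complex at the reactant end of the path, and that minimum is a second place to begin the count. Taken from there, the count comes out as a 26.1 kcal/mol barrier at ωB97M-V/def2-TZVP//B3LYP-D3(BJ)/def2-SVP in the gas phase, in electronic energy, above the complex of the two partners. Both numbers describe one and the same saddle point.

And how far apart do the two zeros lie? Counted from the complex of the two partners the barrier in electronic energy at B3LYP-D3(BJ)/def2-SVP in the gas phase is 10.8 kcal/mol higher than counted from the separated molecules. The depth of the complex is no sharp number here: in a double-zeta basis close partners borrow each other's basis functions, and that lowers both the complex and the transition state by a few kcal/mol against the separated molecules.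

Now we hold the geometries still and let only the energy method vary. Side by side, the barrier in electronic energy above the separated molecules in the gas phase, always with the saddle point and the minima on both sides as optimised at B3LYP-D3(BJ)/def2-SVP, comes to 10.8 kcal/mol at B3LYP-D3(BJ)/def2-SVP, 19.0 kcal/mol at B3LYP/6-31G(d), 17.3 kcal/mol at M06-2X/6-311+G(d,p), 21.2 kcal/mol at M06-2X/def2-TZVP and 18.2 kcal/mol at ωB97M-V/def2-TZVP. We begin the row with the first comparison: in electronic energy in the gas phase, the change from B3LYP-D3(BJ)/def2-SVP to B3LYP/6-31G(d)//B3LYP-D3(BJ)/def2-SVP raises the barrier, counted from the separated molecules, by 8.2 kcal/mol. Next along the row, in electronic energy in the gas phase, the change from B3LYP-D3(BJ)/def2-SVP to M06-2X/6-311+G(d,p)//B3LYP-D3(BJ)/def2-SVP raises the barrier, counted from the separated molecules, by 6.5 kcal/mol. Then, on the board beside it, in electronic energy in the gas phase, the change from B3LYP-D3(BJ)/def2-SVP to M06-2X/def2-TZVP//B3LYP-D3(BJ)/def2-SVP raises the barrier, counted from the separated molecules, by 10.4 kcal/mol.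

Where does the step lead? We note a -15.2 kcal/mol reaction energy at B3LYP-D3(BJ)/def2-SVP in the gas phase, in electronic energy, between the minima at the two ends of the path. We also note a -19.2 kcal/mol reaction energy at ωB97M-V/def2-TZVP//B3LYP-D3(BJ)/def2-SVP in the gas phase, in electronic energy, between the minima at the two ends of the path.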